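Let us put the step on the board: `CCC[C:8]#[N+:9][S-:1].C1C[C:3](=[O:4])CCO1>>CCC[C:8]1=[N:9][S:1][O:4][C:3]12CCOCC2`. On the left, C8 carries a straight chain of three carbons and stands in a triple bond to N9, N9 bears the formal positive charge, and S1 at the end of the chain of atoms bears the formal negative charge. Also on the left, C3 is the carbonyl carbon of a six-membered ring, with a methylene group on either side of it and the ring oxygen across from it. Reading from left to right, we see C8-C3 form and S1-O4 form. That closes a five-membered ring of C8, N9, S1, O4 and C3, and C3 now belongs to both rings. C3-O4 drops to a single bond, and C8-N9, triple on the left, is drawn double in the product.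

As drawn, from left to right, this step is a 1,3-dipolar cycloaddition of a nitrile sulfide to a carbonyl group. This way round is one of two ways in which these two partners could add; calculation alone does not settle which way such partners take in an experiment.

We take the saddle point and the minima on both sides as optimised at B3LYP-D3(BJ)/def2-SVP in gas phase, and every other level we write up here is a single point on those geometries. Two questions go on the board. How high is the barrier at each level, and how far does each number lie from the one at the geometry's own level?

One convention for all that comes next: unless the sentence names something else, read every energy as electronic energy at B3LYP-D3(BJ)/def2-SVP in the gas phase and every barrier as measured from the separated molecules. We begin at the geometry's own level, where the calculation gives a barrier that comes to 16.5 kcal/mol in electronic energy above the separated molecules at B3LYP-D3(BJ)/def2-SVP in the gas phase. Across the whole step we write down a -14.4 kcal/mol reaction energy in electronic energy between the separate, relaxed molecules of the two sides at B3LYP-D3(BJ)/def2-SVP in the gas phase.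

Now we change the basis set alone. We write down a barrier that comes to 19.6 kcal/mol in electronic energy above the separated molecules at B3LYP-D3(BJ)/def2-TZVP//B3LYP-D3(BJ)/def2-SVP in the gas phase, and beside it a -13.6 kcal/mol reaction energy in electronic energy between the separate, relaxed molecules of the two sides at B3LYP-D3(BJ)/def2-TZVP//B3LYP-D3(BJ)/def2-SVP in the gas phase. In electronic energy in the gas phase, the change from B3LYP-D3(BJ)/def2-SVP to B3LYP-D3(BJ)/def2-TZVP//B3LYP-D3(BJ)/def2-SVP raises the barrier, counted from the separated molecules, by 3.1 kcal/mol.

What do we find when we drop the dispersion term and change the basis set as well? This calculation has a barrier that comes to 26.2 kcal/mol in electronic energy above the separated molecules at B3LYP/6-31G(d)//B3LYP-D3(BJ)/def2-SVP in the gas phase, and beside it a -4.7 kcal/mol reaction energy in electronic energy between the separate, relaxed molecules of the two sides at B3LYP/6-31G(d)//B3LYP-D3(BJ)/def2-SVP in the gas phase. In electronic energy in the gas phase, the change from B3LYP-D3(BJ)/def2-SVP to B3LYP/6-31G(d)//B3LYP-D3(BJ)/def2-SVP raises the barrier, counted from the separated molecules, by 9.7 kcal/mol.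

Now a different functional. Its entry on the board is a barrier that comes to 17.9 kcal/mol in electronic energy above the separated molecules at PBE0-D3(BJ)/def2-TZVP//B3LYP-D3(BJ)/def2-SVP in the gas phase, with a -22.2 kcal/mol reaction energy in electronic energy between the separate, relaxed molecules of the two sides at PBE0-D3(BJ)/def2-TZVP//B3LYP-D3(BJ)/def2-SVP in the gas phase. In electronic energy in the gas phase, the change from B3LYP-D3(BJ)/def2-SVP to PBE0-D3(BJ)/def2-TZVP//B3LYP-D3(BJ)/def2-SVP raises the barrier, counted from the separated molecules, by 1.4 kcal/mol.

The last functional we write up comes with two basis sets. With the first of them we have a barrier that comes to 23.3 kcal/mol in electronic energy above the separated molecules at ωB97X-D/def2-TZVP//B3LYP-D3(BJ)/def2-SVP in the gas phase, and a -18.9 kcal/mol reaction energy in electronic energy between the separate, relaxed molecules of the two sides at ωB97X-D/def2-TZVP//B3LYP-D3(BJ)/def2-SVP in the gas phase. In electronic energy in the gas phase, the change from B3LYP-D3(BJ)/def2-SVP to ωB97X-D/def2-TZVP//B3LYP-D3(BJ)/def2-SVP raises the barrier, counted from the separated molecules, by 6.8 kcal/mol. With the second we have a barrier that comes to 22.4 kcal/mol in electronic energy above the separated molecules at ωB97X-D/6-311+G(d,p)//B3LYP-D3(BJ)/def2-SVP in the gas phase, and a -15.1 kcal/mol reaction energy in electronic energy between the separate, relaxed molecules of the two sides at ωB97X-D/6-311+G(d,p)//B3LYP-D3(BJ)/def2-SVP in the gas phase. In electronic energy in the gas phase, the change from B3LYP-D3(BJ)/def2-SVP to ωB97X-D/6-311+G(d,p)//B3LYP-D3(BJ)/def2-SVP raises the barrier, counted from the separated molecules, by 5.9 kcal/mol.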